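`C[C:6]1=[C:8](N)[NH:7][CH2:4][N:3]1N`

One bond has to break in this step, C4-N3, and no new bond has to form. In the reactant `C[C:6]1=[C:8](N)[NH:7][CH2:4][N:3]1N` the atoms N3, C4, N7, C8 and C6 make up a five-membered ring. C4 is a methylene carbon held between the two ring nitrogens, N3 carries an amino group, C6 a methyl group and C8 a further amino group. Once C4-N3 breaks, the ring is open and C4 stays attached to N7 alone. The product `C[C:6](/[C:8](N)=[NH+:7]\[CH2-:4])=[N:3]/N` is an open chain in which C4 is drawn with a negative formal charge and N7 with a positive one. The double bond of the ring has moved as well: C8-C6 drops to a single bond, and N3-C6 rises to a double bond, as does N7-C8. Written in full, the step is `C[C:6]1=[C:8](N)[NH:7][CH2:4][N:3]1N>>C[C:6](/[C:8](N)=[NH+:7]\[CH2-:4])=[N:3]/N`.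

The saddle point and the minima on both sides of it were optimised at B3LYP-D3(BJ)/def2-SVP; each further level enters as a single point on these structures. Two questions are open. How high is the barrier for opening the ring? By how much does that number differ when another level evaluates the same structures?

A convention comes before the energies: what follows is electronic energy at B3LYP-D3(BJ)/def2-SVP in the gas phase wherever nothing else is named, with each barrier counted from the minimum at the reactant end of the path. At the level of the geometry itself the ring opening has a barrier of 47.9 kcal/mol in electronic energy above the minimum at the reactant end of the path at B3LYP-D3(BJ)/def2-SVP in the gas phase. The single points on these structures then yield a barrier of 55.8 kcal/mol in electronic energy above the minimum at the reactant end of the path at M06-2X/def2-TZVP//B3LYP-D3(BJ)/def2-SVP in the gas phase. For the remaining level the result is a barrier of 56.1 kcal/mol in electronic energy above the minimum at the reactant end of the path at ωB97M-V/def2-TZVP//B3LYP-D3(BJ)/def2-SVP in the gas phase.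

The energy of the open chain relative to the ring is the second quantity. The geometry's own level gives a reaction energy in electronic energy between the minima at the two ends of the path at B3LYP-D3(BJ)/def2-SVP in the gas phase that comes to 19.4 kcal/mol. The next level in the same order has a reaction energy in electronic energy between the minima at the two ends of the path at M06-2X/def2-TZVP//B3LYP-D3(BJ)/def2-SVP in the gas phase that comes to 26.3 kcal/mol. The remaining one has a reaction energy in electronic energy between the minima at the two ends of the path at ωB97M-V/def2-TZVP//B3LYP-D3(BJ)/def2-SVP in the gas phase that comes to 29.2 kcal/mol.

The shifts of the barrier are taken in the same order of levels. Set against B3LYP-D3(BJ)/def2-SVP, M06-2X/def2-TZVP//B3LYP-D3(BJ)/def2-SVP raises the barrier, counted from the minimum at the reactant end of the path, by 7.9 kcal/mol, both in electronic energy in the gas phase. Set against B3LYP-D3(BJ)/def2-SVP, ωB97M-V/def2-TZVP//B3LYP-D3(BJ)/def2-SVP raises the barrier, counted from the minimum at the reactant end of the path, by 8.2 kcal/mol, both in electronic energy in the gas phase.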